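`C[C:2]#[N+:3][CH2-:5].CN(C)[CH:7]=[CH2:1]`

Which bonds have to be made and which have to be broken among C1, C2, C5 and C7? Read them off the step as drawn: `C[C:2]#[N+:3][CH2-:5].CN(C)[CH:7]=[CH2:1]>>CN(C)[C@@H:7]1[C:2](C)=[N:3][CH2:5][CH2:1]1`. The step drawn here, read from left to right, is a 1,3-dipolar cycloaddition of a nitrile ylide to an alkene.

Two bonds form, C2-C7 and C5-C1. C7-C1 drops to a single bond: as drawn, it is the double bond of the alkene, and its two carbons remain joined. Does any drawn bond break outright? None does.

What, then, do you have on the left? The nitrile ylide is `C[C:2]#[N+:3][CH2-:5]`. Follow its chain and you pass from a methyl group through C2 to N3 and on to C5. C2 and N3 are joined by a triple bond as drawn, and N3 carries a formal positive charge. C5 is a methylene end with a formal negative charge. The two reacting ends of this molecule are C2 and C5, with N3 between them.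

And the alkene? It is `CN(C)[CH:7]=[CH2:1]`. C7 bears a dimethylamino group and one hydrogen, and C1 is a methylene end.

Which end meets which? C2, the carbon with the methyl group, joins C7, the carbon with the dimethylamino group, and C5 joins C1.

What do you hold on the right? The product is `CN(C)[C@@H:7]1[C:2](C)=[N:3][CH2:5][CH2:1]1`, a neutral five-membered ring of C7, C2, N3, C5 and C1. Its new features are the bonds C2-C7 and C5-C1, a double bond between C2 and N3, and a stereocentre at C7, drawn with one configuration.

Counted from the separated molecules: electronic energies, gas phase, geometries from B3LYP-D3(BJ)/def2-SVP throughout. The barrier of this step: 11.8 kcal/mol at M06-2X/def2-TZVP; 11.3 kcal/mol at ωB97M-V/def2-TZVP; the move, -0.5 kcal/mol. The class's own record, 102 steps computed alike: a median move of -0.2 kcal/mol, eight of ten from -0.5 kcal/mol to +0.1 kcal/mol: this step lies at the lower edge of that span. A small median move, -0.2 kcal/mol: on a next step of this class computed alike allow for 0.3 kcal/mol around the barrier at M06-2X/def2-TZVP with the median added: so near the sum came to the barrier at ωB97M-V/def2-TZVP in eight of ten or more of these steps. On this step itself 11.8 kcal/mol with the median added gives 11.6 kcal/mol, 0.3 kcal/mol from the 11.3 kcal/mol at ωB97M-V/def2-TZVP: within that allowance.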